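How does this step run, bond by bond: `Cl[C:6]1=[C:4](c2ccco2)[C@@H:3]2CC[C@H:9]1[C:5]2=[O:8]>>[O+:8]#[C-:5].Cl[C:6]1=[CH:9]CC[CH:3]=[C:4]1c1ccco1`?

Let us begin with what the drawing itself tells us. The carbonyl carbon C5, with its oxygen O8, sits as a one-carbon bridge between C3 and C9. Each of those two bridgehead carbons carries one hydrogen, and a chain of two methylene groups links them on one side. On the other side stands the double bond between C6 and C4. C6 carries the chlorine and is joined to C9. C4 carries the furyl group and is joined to C3. So the chlorine sits next to one bridgehead and the furyl group next to the other, and the two ends of that double bond are different.

Now compare the two sides of the arrow. Two bonds break, C9-C5 and C3-C5, and C5 leaves with O8 as carbon monoxide. C5-O8 goes from the double bond drawn on the left to the triple bond drawn on the right. C9-C6 rises to a double bond, and so does C4-C3, while C6-C4 drops to a single bond.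

As drawn, from left to right, this step is a cheletropic loss of carbon monoxide from a cyclic ketone to a diene.

What could one expect from these structures alone? Here is how a forecaster reasoned from them. The forecaster reasoned that carbon monoxide and the conjugated diene would make the product side strongly favoured. It reasoned that the transition state should then resemble the reactant and come early. The forecaster expected the two breaking bonds to stretch at different rates because the two ends of the double bond differ. It reasoned that stretching C9-C5 would put radical-like character on C9 and that this character could spread through C6 onto C4 and the furyl group. Stretching C3-C5 would instead put that character mainly on the chlorine-bearing C6. The forecaster concluded that C9-C5 would change ahead of C3-C5. The forecaster pictured a single passage with no intermediate. The forecaster assumed that parent systems of this type would lose the bridge readily and that the furyl group and the chlorine would lower the barrier further.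

Now let us walk the path, keeping our eyes on the two bonds to C5. Two conventions come with the numbers. Unless something else is named, an energy here is an electronic energy at B3LYP-D3(BJ)/def2-SVP in the gas phase, and a barrier is counted from the minimum at the reactant end of the path. By bond order is meant the Wiberg bond order in the IAO basis.

Our first stop shows how far C5 stands from each bridgehead. 23% into the stretch of the path in which the bonds change, the electronic energy at B3LYP-D3(BJ)/def2-SVP in the gas phase stands at 23.7 kcal/mol above the minimum at the reactant end of the path; C9-C5 is 1.94 Å long (bond order 0.64), C3-C5 is 1.71 Å long (0.80).

Where does the transition state lie? The transition state comes at 51% of the stretch of the path in which the bonds change. The blind forecast that the transition state would be early does not hold: judged by how far the bond changes have come, the transition state is central.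

How high is that summit? The climb comes out as a 36.6 kcal/mol barrier in electronic energy above the minimum at the reactant end of the path at B3LYP-D3(BJ)/def2-SVP in the gas phase. Beside it stands a 39.9 kcal/mol barrier in electronic energy above the minimum at the reactant end of the path at ωB97M-V/def2-TZVP//B3LYP-D3(BJ)/def2-SVP in the gas phase. For the height, the blind forecast of 19.0 kcal/mol for the barrier in electronic energy above the minimum at the reactant end of the path at B3LYP-D3(BJ)/def2-SVP in the gas phase was 17.6 kcal/mol too low.

Do the two breaking bonds change together or one after the other? Take each in turn. C9-C5 is half changed at 41% of the stretch of the path in which the bonds change. For the other bond, C3-C5 is half changed at 49% of that stretch. The blind forecast that C9-C5 would change before C3-C5 along the path has the numbers leaning in its favour: they put C9-C5 ahead, though not by enough on every measure for a firm call.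

And the shape of the whole path? The forecast that the path would run in one stage holds: the path runs in one stage.

Our last stop looks again at the same two bonds, at the far end of the stretch. 100% into the stretch of the path in which the bonds change, the electronic energy at B3LYP-D3(BJ)/def2-SVP in the gas phase stands at 22.2 kcal/mol above the minimum at the reactant end of the path; C9-C5 is 2.73 Å long (bond order 0.04), C3-C5 is 2.60 Å long (0.06). At 100% of that stretch the path is not yet at its end: the energy there lies 11.4 kcal/mol above the minimum at the product end of the path. The calculation gives a reaction energy of 10.8 kcal/mol in electronic energy between the minima at the two ends of the path at B3LYP-D3(BJ)/def2-SVP in the gas phase. The forecast that the product side would be strongly favoured does not hold in electronic energy at this level: the step runs uphill between those minima.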